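The forecaster thought at once of a dipole that would add to the imine by way of its carbon-hydrogen bond. Keep that in mind while you look at the two reactants yourself: `C[C-:5]=[N+:6]=[C:3](C)C` and `[H]/N=[CH:8]/C`. The product is one molecule, `[H]/N=[C:8](/C)[C:3](C)(C)/[N:6]=[CH:5]/C`.

What has to change between these drawings? C5-H8 forms, C3-C8 forms, and C8-H8 breaks. The reacting atoms C3, N6, C5, H8 and C8 make a ring of five atoms at the transition state.

Now the reasoning from the structures alone. The forecaster reasoned that a high-energy ylide would become a neutral product with two imine groups, so that much energy should be released. It reasoned that such a release should give a transition state that looks like the reactants, and the guessed look was early.

How high would the barrier be? The forecaster argued that the hydrogen on the imine carbon should be hard to remove, being strongly bound and not acidic. It thought that the two methyl groups on C3 would make the new quaternary centre harder to build. It reasoned that the small ring would force the hydrogen to move at a bent angle. The forecaster judged that attraction between the two partners would take something off the barrier. It concluded that the cost should exceed that of an ordinary cycloaddition of the same dipole.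

And the lengths? The forecaster pictured H8 between its two carbons, somewhat closer to C8 than to C5. It expected the contact between C3 and C8 to be long, and it argued that this long contact would also speak for an early look.

The RGD1 data set reports no path followed from this saddle point at a DFT level; it assigned the saddle point to this reaction with a trained classifier. The saddle point and the energies are the set's: electronic energies at B3LYP-D3/TZVP in the gas phase, each side as the set optimised it, each molecule on its own. Ours, at B3LYP-D3(BJ)/def2-SVP on the set's geometries, are the bond orders (Wiberg, IAO basis) and the IAO charges.

Take the hydrogen to begin with. The optimised saddle point has C5-H8 measuring 1.57 Å at the transition state, with C8-H8 measuring 1.25 Å. On that new bond to hydrogen, the forecast of 1.45 Å for C5-H8 was 0.12 Å too short, which counts as a hit.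

Where does the carbon-carbon contact stand? The same structure shows C3-C8 measuring 2.16 Å. The forecast of 2.55 Å for C3-C8 was 0.39 Å too long.

Lengths are one gauge; bond orders are another. In the calculation you find a C5-H8 bond order of 0.31 and a C8-H8 bond order of 0.61. For the pair of bonds to H8, at the transition state, C5-H8 and C8-H8 are about equally far along. The carbon-carbon contact carries a C3-C8 bond order of 0.38 at the transition state, and next to it sits a C3-N6 bond order of 1.25.

How far have the bonds come as shares of their change? C5-H8 has made 34% of its change in bond order, and C3-C8 has made 40% of its change in bond order. C8-H8 has made 33% of its change in bond order. Over all of them, the three forming and breaking bonds have made 36% of their change in bond order on average. Concerning the look of the saddle point, the blind forecast that the transition state would be early holds: this is an early transition state.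

That leaves the energies. The two sides differ by a reaction energy that comes to -43.0 kcal/mol. For the back reaction the data set has a reverse barrier of 63.9 kcal/mol above the product. In the forward direction you meet a 20.9 kcal/mol barrier above the separate reactants. As to this height, the blind forecast of 21.0 kcal/mol for the barrier was 0.1 kcal/mol too high, which counts as a hit.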